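In `O/[CH:5]=[C:1](\O)[C:8](=[O:2])[NH2:6]>>O[CH:5]([C:1](O)=[C:8]=[O:2])[NH2:6]`, a hydroxyl group sits on each carbon of the double bond C1-C5, C5 also bears one hydrogen, and C1 bears the amide carbon C8, which carries the oxygen O2 and the amino nitrogen N6. A class here gathers steps in which the same bonds change; in this step a carbon-nitrogen bond forms, a carbon-nitrogen bond breaks, a carbon-carbon single bond becomes a double bond and a carbon-carbon double bond becomes a single bond; its fellow members are steps that start from one molecule, from two public data sets, recomputed here. The sorting looks at the changing bonds and at which of them share an atom, at nothing beyond in the molecule; the members hold up to 9 non-hydrogen atoms.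

What kind of molecule is the reactant? It is a primary amide with a chain of three carbons, and its two hydroxyl groups make the C1-C5 unit an enediol. Reactant and product are isomers.

Which bonds change? The amino nitrogen N6 is bonded to C8 in the reactant and to C5 in the product: C8-N6 breaks and N6-C5 forms in the same step. C1-C5 drops to a single bond, and C8-C1 rises to a double bond.

Which atoms make up the ring at the saddle point? C1, C5, N6 and C8 form a four-membered ring there, and O2 lies outside it.

What is new in the product? `[NH2:6][CH:5](O)[C:1](O)=[C:8]=[O:2]` is a ketene: C8 has no bond to nitrogen and is doubly bonded to both C1 and O2. C5 is a saturated carbon that bears the amino group as well as its hydroxyl group and hydrogen.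

B3LYP-D3(BJ)/def2-SVP, gas phase, for energies, geometries and harmonic frequencies alike; in this class one molecule passes through the saddle point, and both barriers count from the minimum at the reactant end of the path. A barrier with zero-point energy is the electronic barrier plus the change in the energy that vibrations retain at absolute zero. A correction of -0.7 kcal/mol leads from this step's barrier of 59.8 kcal/mol in electronic energy to 59.1 kcal/mol with zero-point energy. -1.8 kcal/mol is the median correction over 165 of the class's steps, and -2.9 kcal/mol to -1.1 kcal/mol holds four in five of them; the step told here lies over that range. With only the electronic barrier of a further step in hand: take off 1.8 kcal/mol, keep 1.1 kcal/mol as margin; at least four of five counted steps lay inside. Here: 59.8 kcal/mol less 1.8 kcal/mol leaves 58.0 kcal/mol, against 59.1 kcal/mol computed: 1.1 kcal/mol apart, inside the margin; the margin is the longer of that range's two sides from the median, so a step beyond the end nearer the median can still lie inside it.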